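`FC(F)(F)[C:7]#[N+:8][S-:6].COC[C:4]#[N:3]>>COC[c:4]1[s:6][n:8][c:7](C(F)(F)F)[n:3]1`

`FC(F)(F)[C:7]#[N+:8][S-:6].c1coc([C:4]#[N:3])n1>>FC(F)(F)[c:7]1[n:8][s:6][c:4](-c2ncco2)[n:3]1`

The two reactions shown share their class: either one, taken from left to right as drawn, is a 1,3-dipolar cycloaddition of a nitrile sulfide to a cyano group.

The single change between the two structures is the group on C4: a methoxymethyl group in the methoxymethyl member, an oxazol-2-yl ring in the oxazol-2-yl member. The left-hand side of each reaction holds two separate molecules. One is the same in both members: a nitrile sulfide bearing a trifluoromethyl group on C7, with its chain running from C7 through N8 to S6, a positive formal charge on N8 and a negative one on S6. The other is the nitrile of the member, with its cyano group made up of C4 and N3. The right-hand side of each reaction is one uncharged molecule with a new five-membered ring. That ring runs from S6 through N8, C7, N3 and C4 back to S6. Two bonds form, C7-N3 and S6-C4, in both members. The triple bonds C7-N8 and N3-C4 are gone, and each of these atom pairs remains bonded within the ring. The varied group sits directly on C4, an atom whose bonds change, on both sides: on the cyano carbon at the left, and at the right on the ring carbon between S6 and N3.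

A reaction energy is, for both members, the difference between the separate, relaxed molecules of the two sides, left-hand side subtracted from right-hand side; the structures of reactants and products were optimised once, in the gas phase, and both media use them; the four reaction energies are electronic energies, computed at B3LYP-D3(BJ)/def2-SVP; lower means more negative or less positive, and a lower member is named only where the two differ by more than 1.0 kcal/mol. In the gas phase, -61.5 kcal/mol is computed as the reaction energy of the methoxymethyl member, -64.7 kcal/mol as that of the oxazol-2-yl member: the oxazol-2-yl member is lower in reaction energy by 3.2 kcal/mol. In a conductor-like polarizable continuum model of acetonitrile the reaction energy of the methoxymethyl member is -59.1 kcal/mol and that of the oxazol-2-yl member -63.1 kcal/mol; the two differ by 4.0 kcal/mol, with the oxazol-2-yl member the lower. On paper, the oxazol-2-yl member's reaction forwards and the methoxymethyl member's backwards add up to an exchange, whose energy is the oxazol-2-yl member's reaction energy less the methoxymethyl member's. Putting the conductor-like model of acetonitrile in place of the gas phase shifts the methoxymethyl member's reaction energy by +2.4 kcal/mol and the oxazol-2-yl member's by +1.6 kcal/mol; that takes the difference from -3.2 kcal/mol to -4.0 kcal/mol: a change of 0.8 kcal/mol. From 30 reactions of this class 40 pairs were formed and counted: the median shift of a reaction energy is 4.6 kcal/mol in size, the median change of a difference 1.5 kcal/mol; eight in ten differences change by 3.1 kcal/mol or less; a lower member can be named in the gas phase in 32 pairs: in the conductor-like model of acetonitrile the same member is lower in 29, the other in none, and the call is too close in 3; this pair was itself counted for the class. For one more pair from the class, estimate the difference in the conductor-like model of acetonitrile by the one in the gas phase; eight times out of ten the two lie within 3.1 kcal/mol; in 29 of the 32 ranked pairs the lower member stays the same; one reaction energy alone shifts by 4.6 kcal/mol in the median, at least double the 1.5 kcal/mol of a difference; what is measured is the change of medium, not the error of the continuum model. For this pair the rule is off by 0.8 kcal/mol, a miss within the 3.1 kcal/mol that covers eight pairs in ten; the oxazol-2-yl member stays the lower member, in the gas phase and in the conductor-like model of acetonitrile.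

How often such an estimate holds was counted on some computed cases of the class; for further cases it may hold less often.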